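Two bonds have to be made in `N#CC[N:7]=[N+:5]=[N-:4].C[Si](C)(C)[C:8]#[CH:2]>>C[Si](C)(C)[c:8]1[n:7](CC#N)[n:5][n:4][cH:2]1`: N7-C8 and N4-C2, and none has to be broken outright. The step drawn here, read from left to right, is a 1,3-dipolar cycloaddition of an azide to an alkyne.

The azide is azidoacetonitrile: a cyano group on a methylene carbon, and that methylene carbon bonded to N7 of a chain of three nitrogens, N7, N5 and N4. As drawn, N5 is the middle atom of the chain, with a double bond to N7 on one side and a double bond to N4 on the other. N5 carries the formal plus charge, N4 carries the formal minus charge, and the molecule is neutral overall. The alkyne is trimethylsilylacetylene: C8 and C2 are joined by a triple bond, C8 bears the trimethylsilyl group through a carbon-silicon bond, and C2 bears one hydrogen.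

The two ends of the nitrogen chain meet the two alkyne carbons. N7, the nitrogen with the cyanomethyl group, bonds to C8, the carbon with the silyl group. N4, the bare end of the chain, bonds to C2, the carbon with the hydrogen. Three existing bonds stay between the same atoms: C8-C2 is a triple bond on the left of the arrow and a ring bond on the right, and N7-N5 and N5-N4 are drawn double on the left and are ring bonds on the right. The cyano group and the three methyl groups on silicon take no part in any bond change.

The product has a five-membered ring of three nitrogens and two carbons, closed by the new bonds N7-C8 and N4-C2, and the formal charges of the azide are gone. C8 now bears the trimethylsilyl group and N7 the cyanomethyl group, on neighbouring ring atoms, while C2 keeps its hydrogen.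

B3LYP-D3(BJ)/def2-SVP for energies, geometries and harmonic frequencies alike, ideal gases at 298.15 K and 1 atm each; in this class two molecules meet at the saddle point, and barriers count from the separated molecules. A Gibbs free energy of activation adds to the electronic barrier the changes in zero-point energy, thermal enthalpy and, times minus the temperature, entropy. A correction of +12.4 kcal/mol leads from 10.5 kcal/mol in electronic energy to 22.9 kcal/mol in free energy. Two molecules become one unit at the saddle point, so free motion turns into vibration: the entropy term alone comes to +12.1 kcal/mol. Over 132 counted reactions of the class: a median of +12.4 kcal/mol, +11.5 kcal/mol to +14.1 kcal/mol for four in five; here it lies inside that range. Adding 12.4 kcal/mol to the electronic barrier of each of these reactions gave the one in free energy to within 1.7 kcal/mol in at least four cases in five: the margin to keep. Here: 22.9 kcal/mol by the sum, 22.9 kcal/mol by the calculation: 0.0 kcal/mol apart, inside the margin. B3LYP-D3(BJ)/def2-SVP puts this step's electronic barrier too low: on the same geometries ωB97M-V/def2-TZVP gives 17.9 kcal/mol.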